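`FC(F)(F)[C:6]#[N+:2][S-:5].O=S(=O)(c1ccc(Cl)cc1)[C:8]#[N:9]>>O=S(=O)(c1ccc(Cl)cc1)[c:8]1[s:5][n:2][c:6](C(F)(F)F)[n:9]1`

`FC(F)[C:6]#[N+:2][S-:5].O=S(=O)(c1ccc(Cl)cc1)[C:8]#[N:9]>>O=S(=O)(c1ccc(Cl)cc1)[c:8]1[s:5][n:2][c:6](C(F)F)[n:9]1`

The pair shown is made of two reactions of a single class: from left to right as drawn, a 1,3-dipolar cycloaddition of a nitrile sulfide to a cyano group each time.

The single change between the two structures is the group on C6: a trifluoromethyl group in the trifluoromethyl member, a difluoromethyl group in the difluoromethyl member, where one hydrogen takes the place of one fluorine. On the left-hand side of each reaction stand two separate molecules. One is the nitrile sulfide, a chain of C6, N2 and S5 with a triple bond between C6 and N2, a formal positive charge on N2 and a formal negative charge on S5. The other is a sulfonyl cyanide: its cyano group, C8 and N9 joined by a triple bond, is attached through C8 to the sulfur of a sulfonyl group that also bears a para-chlorophenyl ring. On the right-hand side stands one molecule, with a five-membered ring of S5, N2, C6, N9 and C8 and no formal charges. Two bonds form in both members: C6-N9 and S5-C8. The triple bonds C6-N2 and N9-C8 are gone; these atom pairs remain joined inside the ring. On the left-hand side the changed group sits on C6, the carbon end of the nitrile sulfide. On the right-hand side it sits on the same atom, now a ring carbon, with N2 between C6 and S5 and N9 between C6 and C8. On both sides, then, the group stands directly on an atom whose bonds change.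

Structures are not part of the comparison: reactants and products are the gas-phase ones in both media; neither the kind of energy nor the level changes: each number is an electronic reaction energy at B3LYP-D3(BJ)/def2-SVP; a reaction energy is, for both members, the difference between the separate, relaxed molecules of the two sides, left-hand side subtracted from right-hand side; reaction energies are ranked with their signs, the more negative being the lower, and not ranked at 1.0 kcal/mol or less apart. Taken in the gas phase, the reaction energy is -67.8 kcal/mol in the trifluoromethyl member's case and -66.7 kcal/mol in the difluoromethyl member's, so that the trifluoromethyl member lies 1.1 kcal/mol lower. The trifluoromethyl member has a reaction energy of -66.7 kcal/mol in a conductor-like polarizable continuum model of acetonitrile, the difluoromethyl member one of -64.1 kcal/mol; the two differ by 2.6 kcal/mol, with the trifluoromethyl member the lower. The difference, the difluoromethyl member's reaction energy less the trifluoromethyl member's, is what a formal exchange would cost or give: the difluoromethyl member's reaction forwards together with the trifluoromethyl member's backwards. Between the gas phase and the conductor-like model of acetonitrile the shifts in reaction energy are +1.1 kcal/mol for the trifluoromethyl member, +2.6 kcal/mol for the difluoromethyl member; that takes the difference from +1.1 kcal/mol to +2.6 kcal/mol: a change of 1.5 kcal/mol. The count for this class covers 40 pairs built from 30 reactions: this change of medium shifts a reaction energy by 4.6 kcal/mol and the difference within a pair by 1.5 kcal/mol, median sizes; in eight pairs out of ten the difference changes by at most 3.1 kcal/mol; for the 32 pairs that can be ranked in the gas phase, the ranking in the conductor-like model of acetonitrile is the same in 29, reversed in none and too close to call in 3; this pair is part of that count. If a further pair from the class is to be judged, the difference in the gas phase serves as the estimate in the conductor-like model of acetonitrile, to within 3.1 kcal/mol eight times out of ten; in 29 of the 32 ranked pairs the lower member stays the same; for a single reaction energy the median shift is 4.6 kcal/mol, two times the difference's 1.5 kcal/mol or more; what is measured is the change of medium, not the error of the continuum model. In this pair the difference changes by 1.5 kcal/mol, within the rule's 3.1 kcal/mol; the trifluoromethyl member stays the lower member, in the gas phase and in the conductor-like model of acetonitrile.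

How often such an estimate holds was counted on some computed cases of the class; for further cases it may hold less often.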